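How high is the barrier of the step `CC(=O)[CH:7]=[N+:6]=[N-:1].C[C:5](C1OCCO1)=[CH2:9]>>CC(=O)[C@@H:7]1[N:6]=[N:1][CH2:9][C@:5]1(C)C1OCCO1`, and on what does the quoted number depend?

C7 carries a hydrogen and an acetyl group and is bonded to N6, which is bonded to the terminal N1. C5 carries a methyl group and a five-membered ring with two oxygens, and it is doubly bonded to the methylene carbon C9. Bonds C7-C5 and N1-C9 form, so a ring of five atoms closes. C7-N6 and C5-C9 each drop to a single bond. The step drawn here, read from left to right, is a 1,3-dipolar cycloaddition of a diazo compound to an alkene. At the transition state the reacting atoms form a ring of five atoms, and the carbonyl group on C7 is s-trans.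

The forecaster reasoned that conjugation with the acetyl group would make the diazo partner less reactive. It thought that the alkene had no activating group to help. It expected the main cost at C7-C5, since C5 already bears two substituents. That cost should push the barrier up. The forecaster reasoned that two new sigma bonds should release much energy. It expected the loss of the acetyl conjugation and the new ring around the quaternary carbon to give back part of that gain.

For all that follows, energies are given in electronic energy at ωB97M-V/def2-TZVP//B3LYP-D3(BJ)/def2-SVP in the gas phase and a barrier is counted from the separated molecules, unless something else is named. The calculation places the saddle point at an 18.2 kcal/mol barrier above the separated molecules, in electronic energy at ωB97M-V/def2-TZVP//B3LYP-D3(BJ)/def2-SVP in the gas phase. As for this first number, the blind forecast of 26.0 kcal/mol for the barrier in electronic energy above the separated molecules at ωB97M-V/def2-TZVP//B3LYP-D3(BJ)/def2-SVP in the gas phase turned out 7.8 kcal/mol too high.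

The kind of energy comes next. Zero-point motion leads to a 19.6 kcal/mol barrier above the separated molecules, in electronic energy with zero-point energy at ωB97M-V/def2-TZVP//B3LYP-D3(BJ)/def2-SVP in the gas phase. The enthalpy of activation is the heat content of the saddle point minus that of the starting molecules, built from electronic energy, zero-point energy and thermal terms. Its value is a 19.0 kcal/mol barrier above the separated molecules, in enthalpy at ωB97M-V/def2-TZVP//B3LYP-D3(BJ)/def2-SVP in the gas phase. The free energy gives a 33.1 kcal/mol barrier above the separated molecules, in free energy (harmonic, 1 atm) at ωB97M-V/def2-TZVP//B3LYP-D3(BJ)/def2-SVP in the gas phase. The treatment of low modes gives a 33.6 kcal/mol barrier above the separated molecules, in free energy (low modes after Grimme, 1 atm) at ωB97M-V/def2-TZVP//B3LYP-D3(BJ)/def2-SVP in the gas phase. The other standard state gives a 31.2 kcal/mol barrier above the separated molecules, in free energy (harmonic, 1 M) at ωB97M-V/def2-TZVP//B3LYP-D3(BJ)/def2-SVP in the gas phase. That standard state, with the low modes treated in the same way, gives a 31.7 kcal/mol barrier above the separated molecules, in free energy (low modes after Grimme, 1 M) at ωB97M-V/def2-TZVP//B3LYP-D3(BJ)/def2-SVP in the gas phase.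

From where is the barrier counted? The count can also start at the minimum that the two partners form at the reactant end of the path. That zero yields a 25.5 kcal/mol barrier above the complex of the two partners, in electronic energy at ωB97M-V/def2-TZVP//B3LYP-D3(BJ)/def2-SVP in the gas phase. Its free-energy counterpart is a 28.7 kcal/mol barrier above the complex of the two partners, in free energy (harmonic, 1 M) at ωB97M-V/def2-TZVP//B3LYP-D3(BJ)/def2-SVP in the gas phase. Counted from the complex of the two partners the barrier in electronic energy at B3LYP-D3(BJ)/def2-SVP in the gas phase is 8.9 kcal/mol higher than counted from the separated molecules. The depth of the complex is no sharp number here: in a double-zeta basis close partners borrow each other's basis functions, and that lowers both the complex and the transition state by a few kcal/mol against the separated molecules.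

Now to where the step leads. The calculation reports a -34.5 kcal/mol reaction energy between the separate, relaxed molecules of the two sides, in electronic energy at ωB97M-V/def2-TZVP//B3LYP-D3(BJ)/def2-SVP in the gas phase. The blind forecast of -30.0 kcal/mol for the reaction energy in electronic energy between the separate, relaxed molecules of the two sides at ωB97M-V/def2-TZVP//B3LYP-D3(BJ)/def2-SVP in the gas phase turned out 4.5 kcal/mol too high. The path shows a -27.2 kcal/mol reaction energy between the minima at the two ends of the path, in electronic energy at ωB97M-V/def2-TZVP//B3LYP-D3(BJ)/def2-SVP in the gas phase.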